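How do I read this beta-lactone step from its drawing, and what margin do I keep on a further step of its class?

Start with the groups on the reacting atoms in the step as drawn: `CC(=O)c1ccc([C@@:3]2(C(F)(F)F)[CH2:7][C:9](=O)[O:4]2)cc1>>CC(=O)c1ccc([C:3](C(F)(F)F)=[O:4])cc1.O=[C:9]=[CH2:7]`. As drawn, from left to right, this step is a [2+2] cycloreversion of a beta-lactone to a ketene and a carbonyl compound.

The left side holds one molecule, `CC(=O)c1ccc([C@@:3]2(C(F)(F)F)[CH2:7][C:9](=O)[O:4]2)cc1`, whose lactone ring has four members. C3 is the ring carbon with two groups outside the ring: a trifluoromethyl group and a benzene ring, and that benzene ring has an acetyl group in the para position. C3 is also drawn as a stereocentre. Next to it stands C7, a methylene carbon with two hydrogens. C9 is the carbonyl carbon of the lactone, bonded to C7 and to the ring oxygen O4, and O4 links C9 back to C3.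

The right side holds two molecules. One is `CC(=O)c1ccc([C:3](=[O:4])C(F)(F)F)cc1`, a ketone in which C3 is the carbonyl carbon and O4 its oxygen, with the trifluoromethyl group on one side of C3 and the acetyl-bearing benzene ring on the other. The second is `[CH2:7]=[C:9]=O`, the ketene, with C7 as its methylene end and C9 as its central carbon, which carries the former lactone carbonyl oxygen.

Two bonds of the ring break: C7-C3 and O4-C9. C3-O4 rises to a double bond. C7-C9 rises to a double bond. Each of these pairs of atoms is already bonded in the ring.

One set of geometries, optimised at B3LYP-D3(BJ)/def2-SVP, serves both levels; reaction energies are differences between the separate, relaxed molecules of the two sides; the comparison is of electronic energies in the gas phase. From B3LYP-D3(BJ)/def2-SVP to B3LYP-D3(BJ)/def2-TZVP this step's reaction energy goes from 31.3 kcal/mol to 24.5 kcal/mol; that is a shift of -6.8 kcal/mol. For this class (167 counted steps), the shift has a median of -5.9 kcal/mol, eight of ten from -7.3 kcal/mol to -5.4 kcal/mol; this step is among those counted and lies inside that span. With a further step of this class in hand, its reaction energy at B3LYP-D3(BJ)/def2-SVP less 5.9 kcal/mol stands for the one at B3LYP-D3(BJ)/def2-TZVP; 1.4 kcal/mol is the margin, as far as that span reaches from the median; what the margin covers is the shift's spread among the counted steps, not the error of either level. For this step the rule yields 31.3 kcal/mol less 5.9 kcal/mol, that is 25.4 kcal/mol; at B3LYP-D3(BJ)/def2-TZVP the calculation gives 24.5 kcal/mol; the two values lie 0.9 kcal/mol apart, inside the margin. This step's reaction energy is better taken from ωB97M-V/def2-TZVP, which on the same geometries gives +32.6 kcal/mol.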